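`C[C:4]#[N+:2][O-:8].C[C:6](C(F)(F)F)=[O:7]>>C[C:4]1=[N:2][O:8][C@@:6](C)(C(F)(F)F)[O:7]1`

`[CH:4]#[N+:2][O-:8].C[C:6](C(F)(F)F)=[O:7]>>C[C@@:6]1(C(F)(F)F)[O:8][N:2]=[CH:4][O:7]1`

The two reactions shown share their class: either one, taken from left to right as drawn, is a 1,3-dipolar cycloaddition of a nitrile oxide to a carbonyl group.

Both reactions have the same carbonyl partner on the left-hand side: C6 is doubly bonded to O7 and carries a methyl group and a trifluoromethyl group. The second molecule on that side is a nitrile oxide, in which C4 is triply bonded to N2, N2 bears a positive formal charge and O8, bonded to N2, bears a negative one. The right-hand side of each reaction is one neutral molecule with a ring of five atoms: C4, N2, O8, C6 and O7. Two bonds are new there, C4-O7 and O8-C6, and they close the ring. The O7-C6 double bond drops to a single bond, and C4-N2 is a double bond on the right-hand side where the left-hand side has a triple bond. The formal charges on N2 and O8 are gone. One group separates the two reactions, the group on C4: the methyl member has a methyl group there, the hydrogen member a hydrogen atom. On both sides this group sits directly on C4, an atom whose bonds change: at the end of the triple bond on the left-hand side, and on the ring between N2 and O7 on the right-hand side.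

Which member has the lower, that is the more negative, reaction energy is said only for differences above 1.0 kcal/mol; structures are not part of the comparison: reactants and products are the gas-phase ones in both media; the level B3LYP-D3(BJ)/def2-SVP and electronic energy are common to the four reaction energies; one definition serves both members: right-hand side less left-hand side, taken between the separate, relaxed molecules of the two sides.

The reaction energies in the gas phase are -37.2 kcal/mol (the methyl member) and -34.8 kcal/mol (the hydrogen member); the two differ by 2.4 kcal/mol, with the methyl member the lower.

For the reaction energy in a conductor-like polarizable continuum model of acetonitrile the calculation returns -34.0 kcal/mol for the methyl member and -32.4 kcal/mol for the hydrogen member: a difference of 1.6 kcal/mol, and the methyl member lies lower.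

The hydrogen member's reaction energy less the methyl member's equals the energy of an exchange on paper, in which the hydrogen member's reaction runs forwards and the methyl member's backwards.

The methyl member's reaction energy shifts by +3.2 kcal/mol between the gas phase and the conductor-like model of acetonitrile; the hydrogen member's shifts by +2.4 kcal/mol: the difference goes from +2.4 kcal/mol to +1.6 kcal/mol, a change of 0.8 kcal/mol.

In this class, where 42 pairs of 42 reactions are counted, 0.4 kcal/mol is the median size of a difference's change, 2.7 kcal/mol that of a reaction energy's shift; in eight pairs out of ten the change is 0.7 kcal/mol or less; ranking is possible in the gas phase for 40 pairs: in the conductor-like model of acetonitrile the ranking comes out the same in 37, opposite in none, too close to call in 3; this pair is one of the pairs counted for the class.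

If a further pair from the class is to be judged, the difference in the conductor-like model of acetonitrile can be put equal to the one in the gas phase, a rule that is off by 0.7 kcal/mol or less eight times out of ten; the lower member stays the lower in 37 of 40 pairs that can be ranked; one reaction energy alone shifts by 2.7 kcal/mol in the median, at least double the 0.4 kcal/mol of a difference; the counts compare one setting with the other and give no verdict on the continuum model.

The rule, applied to this pair, misses by 0.8 kcal/mol, outside the 0.7 kcal/mol allowed; and the methyl member keeps the lower reaction energy from the gas phase to the conductor-like model of acetonitrile.

How often such an estimate holds was counted on some computed cases of the class; for further cases it may hold less often.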